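The bonds to be made and broken stand in the labels of `O/[N:9]=[CH:8]\[CH2:7][CH2:3][CH3:6]>>O[NH:9][CH:8]=[CH2:7].[CH2:6]=[CH2:3]`: N9-H6 forms, while C6-H6 and C7-C3 break. A class means here the same pattern of bonds that form, break or change their order, between the same elements; its members are steps of two public data sets, computed anew.

What is the starting molecule? `[CH3:6][CH2:3][CH2:7]/[CH:8]=[N:9]\O` is the oxime of butanal, a single open chain. N9 carries the hydroxyl group and is joined to C8 by a double bond. C8 bears one hydrogen and the rest of the chain. That chain runs from C8 through the methylene carbons C7 and C3 to the methyl carbon C6, and H6 is one of the three hydrogens of C6. No other substituent sits anywhere on the chain.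

Which atoms take part? The reacting atoms are H6, C6, C3, C7, C8 and N9. The hydroxyl group stays on N9 throughout, and its oxygen is outside this set. At the saddle point the reacting atoms form a ring of six atoms.

Where does the hydrogen go, and where is the chain cut? H6 moves from C6 to N9. In the same step the chain is cut at C7-C3, the central bond of the three-bond carbon stretch from C8 to C6. C7 stays on C8, and C3 stays on C6.

What is new on the product side? C3-C6 rises to a double bond, and these two carbons leave as ethene, `[CH2:6]=[CH2:3]`. C7-C8 rises to a double bond and C8-N9 drops to a single bond, which gives `[CH2:7]=[CH:8][NH:9]O`, a vinyl group on N9. N9 now bears the former H6 beside its hydroxyl group.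

On geometries from B3LYP-D3(BJ)/def2-SVP throughout: electronic energies in the gas phase, with barriers from the minimum at the reactant end of the path. This step's barrier is 66.5 kcal/mol at B3LYP/def2-SVP and 65.2 kcal/mol at B3LYP-D3(BJ)/def2-SVP: it moves by -1.3 kcal/mol. Its class, 41 steps computed alike, has a median of -0.8 kcal/mol for that change, with eight of ten from -1.3 kcal/mol to -0.3 kcal/mol: this step lies at the lower edge of that span. In eight of ten or more of these steps the class's median, added to the barrier at B3LYP/def2-SVP, gave the barrier at B3LYP-D3(BJ)/def2-SVP to within 0.5 kcal/mol: on a next step of the class computed alike allow for that much. For this step the sum is 65.7 kcal/mol and the barrier at B3LYP-D3(BJ)/def2-SVP 65.2 kcal/mol: 0.5 kcal/mol apart, within the allowance; with nothing added the two barriers lie 1.3 kcal/mol apart; this step is one of the 41 steps counted.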